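A: Start with the groups in `COC(OC)/[C:4](=[C:8](\C)[N-:2][N+:9]#[C:10]C)[CH3:5]>>COC(OC)[C:4](/[C:8](C)=[N:2]\[N:9]=[CH:10]\C)=[CH2:5]`. C4 carries a dimethoxymethyl group and the methyl carbon C5, and it is double-bonded to C8. C8 carries a methyl group of its own and N2. N2 bears the formal negative charge and N9 the formal positive charge. N9 is triple-bonded to C10, which also carries a methyl group.

B: And the reacting hydrogen?

A: H5 sits on C5. H5-C5 breaks and H5-C10 forms. Counted along the chain, C5, C4, C8, N2, N9 and C10 make six atoms. As drawn, C5-C4 rises to a double bond, C4-C8 drops to a single bond, C8-N2 rises to a double bond, and the triple bond N9-C10 ends up double. The step drawn here, read from left to right, is a [1,6] shift of hydrogen from a methyl group, cis to the dipole on the far carbon of the vinyl group, to the nitrile carbon of an N-vinyl nitrile imine, giving an azine. This shift is one of two rival steps of this nitrile imine, and this calculation does not show it to beat the other, ring closure to a 4H-pyrazole.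

B: Then let us take the saddle point. Where does H5 stand between its two carbons?

A: The optimised structure has H5-C10 at 1.41 Å and H5-C5 at 1.32 Å at the transition state. For reference, the ends of the path have an H5-C5 distance of 1.11 Å at the reactant end of the path and an H5-C10 distance of 1.10 Å at the product end of the path. Charges are IAO charges and bond orders are Wiberg bond orders in the IAO basis, at B3LYP-D3(BJ)/def2-SVP.

B: How far has each of the two bonds to H5 come, and where does that put the saddle point between reactant and product?

A: H5-C5 stands at 45% of its change in bond order at the transition state, and H5-C10 stands at 43% of its change in bond order. H5-C5 and H5-C10 are about equally far along at the transition state. In the calculation, this is a central transition state.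

B: What is the chain between the two carbons doing at that point?

A: Its bonds stand at a C5-C4 bond order of 1.27 at the transition state, a C4-C8 bond order of 1.44 and a C8-N2 bond order of 1.32.

B: What charge does H5 carry on its way across?

A: The computed charges are 0.12 e on H5 at the reactant end of the path and 0.12 e on H5 at the transition state.

B: Does anything stand between reactant and product, or is there one saddle point and nothing else to look for?

A: The path has a single stage. The motion across the saddle point comes with a single imaginary frequency of 1187i cm-1, and H5-C10 makes up 53% of the stretching of the two forming and breaking bonds in the imaginary mode.

B: How high is the climb, and where does the step end?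

A: For the energies, unless something else is named, an energy here is an electronic energy at ωB97M-V/def2-TZVP on geometries from B3LYP-D3(BJ)/def2-SVP in the gas phase and a barrier is counted from the reactant at its lowest located minimum. The calculation gives a barrier of 22.2 kcal/mol in electronic energy above the reactant at its lowest located minimum at ωB97M-V/def2-TZVP//B3LYP-D3(BJ)/def2-SVP in the gas phase. The step ends with a reaction energy that comes to -30.2 kcal/mol in electronic energy between the reactant and the product, each at its lowest located minimum at ωB97M-V/def2-TZVP//B3LYP-D3(BJ)/def2-SVP in the gas phase.

B: What does a continuum medium do to the barrier?

A: At B3LYP-D3(BJ)/def2-SVP, in electronic energy, the SMD (solvation model based on density) continuum model of acetonitrile in place of the gas phase moves the barrier, counted from the reactant at its lowest located minimum, by 0.6 kcal/mol: the two values count as about the same.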